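`COC(=O)C[C:3](=[CH2:6])[CH2:2][S:1][C:4]#[N:5]>>COC(=O)C[C:3]([CH2:6][N:5]=[C:4]=[S:1])=[CH2:2]`

`CC(C)(C)O[C:3](=[CH2:6])[CH2:2][S:1][C:4]#[N:5]>>CC(C)(C)O[C:3]([CH2:6][N:5]=[C:4]=[S:1])=[CH2:2]`

The two reactions drawn here belong to one class: read from left to right, each is a [3,3]-sigmatropic rearrangement of an allylic cyanate or thiocyanate to an isocyanate or isothiocyanate.

The (methoxycarbonyl)methyl member and the tert-butoxy member share the same working core: a three-carbon allyl unit, C2, C3 and C6, carrying a thiocyanate. C6 is the bare methylene end of the C3-C6 double bond. C2 is the methylene that holds sulfur S1, and S1 is joined to the cyano carbon C4, which is triply bonded to nitrogen N5. In both reactions one bond forms, N5-C6, and one bond breaks, S1-C2. In the same step, C3-C6 drops to a single bond, C2-C3 rises to a double bond, C4-S1 rises to a double bond, and N5-C4 drops to a double bond. The reacting atoms S1, C2, C3, C6, N5 and C4 form a ring of six atoms at the transition state. The one change is the group on C3, an atom that stands next to both C2 and C6 and takes part in neither N5-C6 nor S1-C2. In the (methoxycarbonyl)methyl member that group is a methylene carrying a methyl ester, attached to C3 through carbon. In the tert-butoxy member it is a tert-butyl group attached to C3 through oxygen. Each product is an allylic isothiocyanate, joined through N5 to C6, and it keeps its group on C3.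

Either member's barrier starts from the reactant at its lowest located minimum; the numbers compared are electronic energies in the gas phase; no structure is optimised anew for either level: the geometries are those of B3LYP-D3(BJ)/def2-SVP; no lower barrier is named where the two lie within 1.0 kcal/mol.

The barriers at B3LYP/def2-SVP are 23.6 kcal/mol for the (methoxycarbonyl)methyl member and 23.9 kcal/mol for the tert-butoxy member; the gap, 0.3 kcal/mol, is too close to call.

The (methoxycarbonyl)methyl member comes to a barrier of 19.9 kcal/mol at B3LYP-D3(BJ)/def2-SVP, the tert-butoxy member to one of 22.7 kcal/mol, a gap of 2.8 kcal/mol with the (methoxycarbonyl)methyl member as the lower.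

The (methoxycarbonyl)methyl member's barrier moves by -3.7 kcal/mol from B3LYP/def2-SVP to B3LYP-D3(BJ)/def2-SVP, the tert-butoxy member's by -1.2 kcal/mol: the gap (the tert-butoxy member's barrier less the (methoxycarbonyl)methyl member's) goes from +0.3 kcal/mol to +2.8 kcal/mol and so moves by 2.5 kcal/mol.

Over 206 counted pairs, made of 148 reactions of this class, the median size of a barrier's move is 1.5 kcal/mol, that of a gap's move 0.5 kcal/mol; 1.2 kcal/mol or less is the move of eight gaps in ten; among the 144 pairs with a called gap at B3LYP/def2-SVP the order is the same at B3LYP-D3(BJ)/def2-SVP for 132, the other way round for none and too close to call for 12; this pair is one of those counted.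

Turning to a further pair of the class, the gap at B3LYP/def2-SVP stands for the gap at B3LYP-D3(BJ)/def2-SVP, give or take 1.2 kcal/mol in eight cases of ten; a barrier by itself moves by 1.5 kcal/mol in the median, at least twice as far as a gap (0.5 kcal/mol); the 1.2 kcal/mol comes from the spread of the gaps' moves and says nothing of the error of either level.

This pair's gap moves by 2.5 kcal/mol, beyond the allowance of 1.2 kcal/mol; at B3LYP/def2-SVP the two are too close to call; at B3LYP-D3(BJ)/def2-SVP the (methoxycarbonyl)methyl member has the lower barrier.

How often such an estimate holds was counted on some computed cases of the class; for further cases it may hold less often.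

The barriers are better taken from ωB97M-V/def2-TZVP, which on the same geometries gives 28.7 kcal/mol for the (methoxycarbonyl)methyl member and 30.9 kcal/mol for the tert-butoxy member.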